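Let me look at this step: `C1C[N:4](CCC21N(c1ccccc1)CNC2=O)[C@@H](C)CNC(=O)c1ccc(cc1)F.C(=C)[CH2:6][Br:1]>>C=C[CH2:6][N@+:4]1([C@@H](C)CNC(=O)c2ccc(F)cc2)CC[C@@]2(CC1)C(=O)NCN2c1ccccc1.[Br-:1]`. The forecaster reasoned that the lone pair on N4 would attack C6 from the back and that bromide would leave. The drawing shows a halide displacement at carbon by a tertiary amine. I read the drawing for myself: N4-C6 forms and C6-Br1 breaks. In the product N4 bears a formal positive charge and Br1 is a bromide ion. I now go through the forecast one step at a time.

The barrier is the main question. The forecaster reasoned that two neutral partners would become a separated ion pair. It argued that this separation would push the barrier up. Two things should pull it down: the vinyl group next to C6 and the good leaving group. The forecaster thought that the large substrate would spread the growing positive charge. It reasoned that an amide hydrogen might reach the departing bromide. The forecaster judged that the branched group on N4 and its ring would make the approach to C6 harder. The forecaster concluded that these effects would balance at a single figure for the barrier.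

I commit to the lengths next. The forecaster reasoned that the same approach would keep N4-C6 somewhat long at the saddle point. That bond should stay longer than the final one and should be well developed. The forecaster expected C6-Br1 to be stretched well beyond its normal length because charge would have to separate.

Now I turn to the calculation. A neural network potential named OrbMol v2 supplied both geometries and energies. Energies are gas-phase electronic energy, measured from the complex of the two partners, unless noted.

How high is the step? The computed answer is a barrier of 31.0 kcal/mol. The blind forecast of 18.0 kcal/mol for the barrier came out 13.0 kcal/mol too low. The path began from a single starting conformer.

Next I need to know how far the bonds have changed. Bond orders (Wiberg) and charges are those of GFN2-xTB. At the transition state the computation yields a bond order of 0.36 for N4-C6 at the saddle point and a bond order of 0.42 for C6-Br1. What about the two partners? The substrate has given up charge at the saddle point, and the allyl bromide has taken up charge at the saddle point.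

Now the lengths, one bond at a time. I begin with the bond that forms. The optimised structures have N4-C6 measuring 1.52 Å at the product end of the path and N4-C6 measuring 2.01 Å in the transition structure. The forecast of 2.10 Å for N4-C6 lay 0.09 Å too long.

Now the bond that breaks. Here the calculation shows C6-Br1 measuring 1.96 Å in the path's first minimum and C6-Br1 measuring 2.61 Å at the saddle. The forecast of 2.50 Å for C6-Br1 lay 0.11 Å too short. The potential stands in for ωB97M-V in def2-TZVPD.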